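What sits on the reacting atoms? The azide `COC(=O)[N:2]=[N+:9]=[N-:7]` carries an ester group on N2, the nitrogen bonded to the carbonyl carbon, and its chain runs through N9 to the terminal nitrogen N7. The alkyne `Brc1ccc([C:8]#[CH:3])cc1` has a bromophenyl group on C8 and a hydrogen on C3. A five-membered ring of three nitrogens and two carbons stands in both possible products. What has to be known first is which atoms pair up. In the substituted carbon at substituted nitrogen path, `COC(=O)[N:2]=[N+:9]=[N-:7].Brc1ccc([C:8]#[CH:3])cc1>>COC(=O)[n:2]1[n:9][n:7][cH:3][c:8]1-c1ccc(Br)cc1`, N2-C8 and N7-C3 form, and the ester group and the aryl group end up on neighbouring ring atoms. In the substituted carbon at terminal nitrogen path, `COC(=O)[N:2]=[N+:9]=[N-:7].Brc1ccc([C:8]#[CH:3])cc1>>COC(=O)[n:2]1[n:9][n:7][c:8](-c2ccc(Br)cc2)[cH:3]1`, N2-C3 and N7-C8 form, and the aryl-bearing carbon ends up next to N7. Two bonds form in each path, and no bond is drawn as breaking.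

From the structures alone, what should separate the two? The forecaster reasoned that the ester group would pull electron density out of the azide. It reasoned that electron flow would then run mainly from the alkyne into the azide, and that the azide would act as an electrophile at N7. The forecaster expected the aryl group on C8 to polarize the triple bond and leave C3 as the nucleophilic carbon. Pairing C3 with N7 should give the better orbital match. The forecaster expected that the substituted carbon at substituted nitrogen path would have the lower barrier.

Here the level is ωB97M-V/def2-TZVP//B3LYP-D3(BJ)/def2-SVP in the gas phase, energies are told in electronic energy and a barrier is measured from the separated molecules, save where something else is named. As to the two barriers, the blind forecast that the substituted carbon at substituted nitrogen path would have the lower barrier does not hold: the barrier in electronic energy above the separated molecules at ωB97M-V/def2-TZVP//B3LYP-D3(BJ)/def2-SVP in the gas phase on the substituted carbon at substituted nitrogen path, 20.9 kcal/mol, and that on the substituted carbon at terminal nitrogen path, 21.8 kcal/mol, are about the same.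

What does the gap amount to? The barrier in electronic energy above the separated molecules at ωB97M-V/def2-TZVP//B3LYP-D3(BJ)/def2-SVP in the gas phase of the substituted carbon at terminal nitrogen path and that of the substituted carbon at substituted nitrogen path lie 0.9 kcal/mol apart, which counts as about the same. The substituted carbon at substituted nitrogen path and the substituted carbon at terminal nitrogen path lie too close to name a winner.

The next thing to know is what the two transition states look like, and two measures serve for that. The charges are IAO charges and the bond orders are of Wiberg's kind, in the IAO basis, at B3LYP-D3(BJ)/def2-SVP. Where do the saddle points stand along their paths? The transition state is early in both paths. Do the progress of the forming bonds and the charge on the terminal nitrogen tell the paths apart? The two paths are about the same in the mean share of their change in bond order that the two forming bonds have made and the charge on N7, all at the transition state.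

What differs, then? Take the balance between the two forming bonds. The synchronicity at the transition state of the substituted carbon at terminal nitrogen path, 0.99, is larger than that at the transition state of the substituted carbon at substituted nitrogen path, 0.78. Bond by bond, N2-C3 and N7-C8 are about equally far along at the transition state of the substituted carbon at terminal nitrogen path.

Does the nitrogen that bears the ester group look alike in the two? The charge on N2 at the transition state of the substituted carbon at substituted nitrogen path, -0.24 e, is more negative than that at the transition state of the substituted carbon at terminal nitrogen path, -0.21 e. The alkyne carbons deserve the same check. The calculation has a charge of 0.03 e on C8 at the transition state of the substituted carbon at substituted nitrogen path and a charge of -0.20 e on C3. Its counterparts are a charge of -0.16 e on C3 at the transition state of the substituted carbon at terminal nitrogen path and a charge of -0.05 e on C8.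

And the two ring products, how do they stand against the starting molecules? The reaction energy in electronic energy between the separate, relaxed molecules of the two sides at ωB97M-V/def2-TZVP//B3LYP-D3(BJ)/def2-SVP in the gas phase on the substituted carbon at substituted nitrogen path, -63.1 kcal/mol, is higher than that on the substituted carbon at terminal nitrogen path, -67.8 kcal/mol. Finally, what do the barriers look like at the level that gave the geometries? The barrier in electronic energy above the separated molecules at B3LYP-D3(BJ)/def2-SVP in the gas phase on the substituted carbon at terminal nitrogen path, 15.0 kcal/mol, is higher than that on the substituted carbon at substituted nitrogen path, 13.4 kcal/mol.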